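`COC/[C:9]([CH-:1][N+:4]#[C:8]C)=[N:7]\C`

Which bonds have to be made and broken when this open chain closes to a ring?

The bonds in question lie among the five atoms C8, N4, C1, C9 and N7, labelled here: `COC/[C:9]([CH-:1][N+:4]#[C:8]C)=[N:7]\C>>COC[c:9]1[cH:1][n:4][c:8](C)[n:7]1C`.

The step drawn here, read from left to right, is a ring closure of a C-imidoyl nitrile ylide to an imidazole.

Read the reactant along its chain. C8 carries a methyl group and is joined to N4 by a triple bond. N4 bears the formal positive charge and is joined by a single bond to C1. C1 bears one hydrogen and the formal negative charge, and a single bond joins it to C9. C9 carries a methoxymethyl group and is joined to N7 by a double bond. N7 carries a methyl group of its own. The two ends of the chain are therefore C8 and N7, and as drawn they share no bond.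

The one bond to be made is C8-N7, and it joins those two ends. No bond breaks outright in this step: every link of the chain stays in place, and the other changes are changes of bond order. C8-N4 drops from a triple to a double bond. C1-C9 rises to a double bond. C9-N7 drops to a single bond.

The product is `COC[c:9]1[cH:1][n:4][c:8](C)[n:7]1C`. What is new in it is a five-membered ring of three carbons and two nitrogens, and the molecule carries no formal charge. Around that ring, N4 is bare of any group, C1 holds its hydrogen, C8 and N7 each hold a methyl group, and C9 holds the methoxymethyl group.

Both barriers count from the reactant at its lowest located minimum, at B3LYP-D3(BJ)/def2-SVP, with geometries and harmonic frequencies of that level, as an ideal gas at 298.15 K and 1 atm; in this class one molecule passes through the saddle point.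

From electronic to Gibbs free energy a barrier adds three changes: zero-point energy, thermal enthalpy, and entropy times minus the temperature.

The barrier goes from 1.5 kcal/mol in electronic energy to 2.8 kcal/mol in free energy: by +1.3 kcal/mol.

By itself the entropy term is +1.9 kcal/mol: on one molecule's way to the saddle point, translation and nearly all rotation stay as they were.

Four in five of 43 counted reactions of the class show a correction from +0.2 kcal/mol to +1.1 kcal/mol, median +0.7 kcal/mol; here it lies over that range.

A margin of 0.5 kcal/mol around the electronic barrier plus 0.7 kcal/mol took in at least four in five of these reactions: keep it for a further reaction.

For this reaction the sum is 2.2 kcal/mol, the computed barrier 2.8 kcal/mol: a gap of 0.6 kcal/mol, outside the margin.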